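Here is the compound to look at: `CC(C)c1cccc(C(C)C)c1NC(=O)[NH:8][c:4]1nc2ccc[cH:7][c:10]2[n:6]1-[c:1]1[c:3]([Br:5])ccc[cH:9]1`. The origin of energies and coordinates is OrbMol v2, a neural network potential. Start at the far left of the drawing, with a phenyl ring that carries an isopropyl group on each carbon beside the one bonded to the urea nitrogen. Follow that nitrogen through the urea carbonyl to N8, the other urea nitrogen. N8 is bonded to C4, the carbon that lies between the ring nitrogens of a benzimidazole. One of those nitrogens, N6, is bonded to C1 of a bromophenyl ring, and N6-C1 is the only link between that ring and the benzimidazole. This is the part that moves. The motion is a turn about the bond between two aromatic rings, through the plane. Around N6-C1, C3 bears a bromine, C9 bears a hydrogen, C4 bears a nitrogen substituent and C10 belongs to a fused ring.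

The drawing leaves several things open. How far apart do the ring planes stand at each of the three points? Which atoms pass each other on the way through? What is the tightest contact on each edge? Does the angle at C1 open, and does N6-C1 stretch? What does the passage cost, and does the end lie level with the start?

Take the turn first. The twist of one ring against the other goes from about 75° in the form it leaves to 13° at the saddle point and to about 65° in the form it reaches. At the transition state C4 faces C9 and C10 faces C3. A second flat form, C4 beside C3, was left out. Now look along each edge of the crossing. On the edge where C4 faces C9, the closest contact at the saddle point is N8···H9 at 2.05 Å. On the far edge, H7 sits on the benzimidazole carbon bonded to C10. On the edge where C10 faces C3, the closest contact at the transition state is H7···Br5 at 2.47 Å. The potential mimics ωB97M-V/def2-TZVPD. Next come the angle and the bond. The angle N6-C1-C3 reads 129° at the saddle, against 121° in the form it leaves and 122° in the form it reaches. In the form it leaves N6-C1 is 1.42 Å, at the saddle point 1.44 Å, in the form it reaches 1.42 Å.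

That leaves the energies. The zero is the starting minimum, with gas-phase electronic energy, unless said otherwise. The turn passes through a saddle point 31.5 kcal/mol above the start in electronic energy and carries a barrier of 32.8 kcal/mol in free energy at 298 K, low modes treated after Grimme. One starting conformer stands behind the barrier. The end lies at 0.5 kcal/mol in electronic energy against the start, which counts as level. The free energy of the step at 298 K comes to 0.9 kcal/mol.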